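Which bonds change in the step `COCC(C)(C)[C@:9]1([Cl:2])[N:7]=[N:4]1>>COCC(C)(C)[C:9][Cl:2].[N:7]#[N:4]`, what sits at the reacting atoms, what barrier does the calculation give, and where does that barrier stand among the steps of its class?

The step drawn here, read from left to right, is a loss of dinitrogen from a diazirine to a carbene.

Two bonds break, C9-N7 and C9-N4, both at the same carbon. In the reactant, C9, N7 and N4 make up a three-membered ring, with a double bond between N7 and N4. C9 carries two substituents outside the ring. One is the chlorine atom Cl2. The other is a quaternary carbon bearing two methyl groups and a methoxymethyl group. The reactant is neutral, and its drawing has no formal charges. N7-N4 rises to a triple bond, and N7 and N4 depart as a free nitrogen molecule. In the carbene, C9 now bears two substituents, Cl2 and the quaternary carbon.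

Gas phase, electronic energies, barriers from the reactant at its lowest located minimum; the geometries come from B3LYP-D3(BJ)/def2-SVP. This step's barrier is 35.4 kcal/mol at B3LYP-D3(BJ)/def2-SVP and 30.1 kcal/mol at B3LYP-D3(BJ)/def2-TZVP: it moves by -5.3 kcal/mol. In its class, 57 steps computed alike, the same change comes to -4.3 kcal/mol in the median and to between -5.3 kcal/mol and -3.3 kcal/mol in eight of ten: this step lies at the lower edge of that span. For a next step computed alike expect the barrier at B3LYP-D3(BJ)/def2-TZVP within 1.0 kcal/mol of its barrier at B3LYP-D3(BJ)/def2-SVP plus the class's median: the sum lay that near in eight of ten or more of the steps counted. 5.3 kcal/mol is this step's miss with nothing added, 1.0 kcal/mol its miss with the median added (35.4 kcal/mol gives 31.1 kcal/mol, against 30.1 kcal/mol at B3LYP-D3(BJ)/def2-TZVP); the second is within the allowance. The 57 steps counted do not include this step.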